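`Cc1ccc(C[CH2:1][C:2](=O)[CH:6]=[N+:5]=[N-:9])cc1`

The question asks how high the barrier of this step is, in each kind of energy and from each starting point, and where the step leads. The carbonyl carbon C2 carries C1, the methylene end of a two-carbon chain that runs to a para-methylphenyl ring. Its other neighbour is C6, which bears one hydrogen and the diazo group, with N5 bonded to C6 and N9 at the terminus. The step as drawn is `Cc1ccc(C[CH2:1][C:2](=O)[CH:6]=[N+:5]=[N-:9])cc1>>Cc1ccc(C[CH2:1][CH:6]=[C:2]=O)cc1.[N:5]#[N:9]`. Read from the two sides, C1-C2 breaks, C1-C6 forms, C6-N5 breaks, C2-C6 rises to a double bond and N5-N9 rises to a triple bond, while dinitrogen leaves as a molecule of its own.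

As drawn, from left to right, this step is a Wolff rearrangement.

The forecaster reasoned that conjugation of the diazo group with the carbonyl would stabilise the reactant and would raise the barrier. It reasoned that this conjugation would have to be given up as dinitrogen left. The forecaster judged that a primary alkyl carbon would migrate reasonably. The forecaster assumed that the aryl ring would act as a spectator. The forecaster reasoned that migration in concert with nitrogen loss would avoid a discrete carbene and would keep the barrier in check. For the energy of the whole step, the strong triple bond of dinitrogen and the cumulated ketene were expected to provide the drive. The forecaster expected a loss of carbonyl double-bond character and the lost conjugation to stand against that drive, but was mistaken about the first, since the ketene keeps the full C=O double bond. The forecaster judged that the drive would prevail.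

For every number below, energies are given in electronic energy at ωB97M-V/def2-TZVP//B3LYP-D3(BJ)/def2-SVP in the gas phase, unless something else is named, and a barrier is counted from the reactant at its lowest located minimum. The bare electronic energy comes first: the calculation gives a 32.5 kcal/mol barrier in electronic energy above the reactant at its lowest located minimum at ωB97M-V/def2-TZVP//B3LYP-D3(BJ)/def2-SVP in the gas phase. The blind forecast of 31.0 kcal/mol for the barrier in electronic energy above the reactant at its lowest located minimum at ωB97M-V/def2-TZVP//B3LYP-D3(BJ)/def2-SVP in the gas phase lies 1.5 kcal/mol under the calculated value and counts as a hit.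

With zero-point energy included, the saddle point stands at a 28.8 kcal/mol barrier in electronic energy with zero-point energy above the reactant at its lowest located minimum at ωB97M-V/def2-TZVP//B3LYP-D3(BJ)/def2-SVP in the gas phase. The enthalpy of activation is the difference in enthalpy between the saddle point and the reactant, so it carries the thermal terms on top of the zero-point energy. Going from electronic energy to enthalpy at B3LYP-D3(BJ)/def2-SVP in the gas phase lowers the barrier, counted from the reactant at its lowest located minimum, by 3.0 kcal/mol. The enthalpy count comes to a 29.6 kcal/mol barrier in enthalpy above the reactant at its lowest located minimum at ωB97M-V/def2-TZVP//B3LYP-D3(BJ)/def2-SVP in the gas phase.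

Going from electronic energy to free energy (harmonic, 1 atm) at B3LYP-D3(BJ)/def2-SVP in the gas phase lowers the barrier, counted from the reactant at its lowest located minimum, by 5.4 kcal/mol. In free energy the calculation has a 27.2 kcal/mol barrier in free energy (harmonic, 1 atm) above the reactant at its lowest located minimum at ωB97M-V/def2-TZVP//B3LYP-D3(BJ)/def2-SVP in the gas phase. Going from electronic energy to free energy (low modes after Grimme, 1 atm) at B3LYP-D3(BJ)/def2-SVP in the gas phase lowers the barrier, counted from the reactant at its lowest located minimum, by 4.7 kcal/mol. This treatment of the low modes yields a 27.9 kcal/mol barrier in free energy (low modes after Grimme, 1 atm) above the reactant at its lowest located minimum at ωB97M-V/def2-TZVP//B3LYP-D3(BJ)/def2-SVP in the gas phase. With the other standard state, the harmonic treatment has a 27.2 kcal/mol barrier in free energy (harmonic, 1 M) above the reactant at its lowest located minimum at ωB97M-V/def2-TZVP//B3LYP-D3(BJ)/def2-SVP in the gas phase. For that same standard state, the low-mode treatment has a 27.9 kcal/mol barrier in free energy (low modes after Grimme, 1 M) above the reactant at its lowest located minimum at ωB97M-V/def2-TZVP//B3LYP-D3(BJ)/def2-SVP in the gas phase.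

All of these count from the reactant at its lowest located minimum. The minimum at the reactant end of the path is a starting point of its own, and from it the calculation reports a 32.6 kcal/mol barrier in electronic energy above the minimum at the reactant end of the path at ωB97M-V/def2-TZVP//B3LYP-D3(BJ)/def2-SVP in the gas phase.

The step ends in the ketene and dinitrogen. The step has a reaction energy in electronic energy between the separate, relaxed molecules of the two sides at ωB97M-V/def2-TZVP//B3LYP-D3(BJ)/def2-SVP in the gas phase that comes to -32.2 kcal/mol. The blind forecast of -27.0 kcal/mol for the reaction energy in electronic energy between the separate, relaxed molecules of the two sides at ωB97M-V/def2-TZVP//B3LYP-D3(BJ)/def2-SVP in the gas phase lies 5.2 kcal/mol over the calculated value. The path shows a reaction energy in electronic energy between the minima at the two ends of the path at ωB97M-V/def2-TZVP//B3LYP-D3(BJ)/def2-SVP in the gas phase that comes to -31.9 kcal/mol. The same path also shows a reaction energy in electronic energy between the minima at the two ends of the path at B3LYP-D3(BJ)/def2-SVP in the gas phase that comes to -21.7 kcal/mol.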